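Reading the two reactants as drawn: `FC(F)(F)O[C@H:9]1[CH2:3][C@H:2]2[CH:5]=[CH:4][C@@H:7]1[CH:6]=[CH:11]2` and `O=C([C@@H:9]1[CH2:3][C@H:2]2[CH:11]=[CH:6][C@@H:7]1[CH:4]=[CH:5]2)C(F)(F)F` share one bicyclic diene skeleton, and only the group on C9 differs. The trifluoromethoxy member has an oxygen on C9, and the trifluoroacetyl member has a carbonyl carbon there. C9 is bonded to C7 and to the methylene C3, and C3 is bonded to C2. Labelled, the trifluoromethoxy step runs `FC(F)(F)O[C@H:9]1[CH2:3][C@H:2]2[CH:5]=[CH:4][C@@H:7]1[CH:6]=[CH:11]2>>FC(F)(F)O[CH:9]=[CH2:3].[cH:2]1[cH:5][cH:4][cH:7][cH:6][cH:11]1`. C2-C3 breaks and C7-C9 breaks. C9-C3 rises to a double bond in the departing ethylene unit, and the six carbons C2, C5, C4, C7, C6 and C11 end up as benzene. The varied group sits directly on C9, an atom that loses a bond.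

The forecaster reasoned that the gain from forming benzene would be the same in both members, and that any difference should come from the group on C9. It reasoned that the carbonyl of the trifluoroacetyl group would conjugate with the developing C9-C3 double bond, and that this should steady the transition state. The forecaster argued that the three fluorines would drain the oxygen lone pairs of the trifluoromethoxy group, and that this group would give C9 weak conjugative help. The forecaster concluded that the trifluoroacetyl member would have the lower barrier, and that the gap would be moderate.

The level is ωB97M-V/def2-TZVP//B3LYP-D3(BJ)/def2-SVP in the gas phase and the energies are given in electronic energy, unless something else is named; a barrier is counted from the reactant at its lowest located minimum. The blind forecast that the trifluoroacetyl member would have the lower barrier holds: the barrier in electronic energy above the reactant at its lowest located minimum at ωB97M-V/def2-TZVP//B3LYP-D3(BJ)/def2-SVP in the gas phase for the trifluoromethoxy member, 39.9 kcal/mol, is higher than that for the trifluoroacetyl member, 26.8 kcal/mol. On the size of the gap, the blind forecast of 3.0 kcal/mol for the gap by which the trifluoroacetyl member would lie below the other, both barriers taken in electronic energy above the reactant at its lowest located minimum at ωB97M-V/def2-TZVP//B3LYP-D3(BJ)/def2-SVP in the gas phase, came out 10.1 kcal/mol too small. Going from the one group on C9 to the other, the barrier in electronic energy above the reactant at its lowest located minimum at ωB97M-V/def2-TZVP//B3LYP-D3(BJ)/def2-SVP in the gas phase of the trifluoromethoxy member lies 13.1 kcal/mol above that of the trifluoroacetyl member.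

Now the transition states, bond by bond. By bond order is meant the Wiberg bond order in the IAO basis, at B3LYP-D3(BJ)/def2-SVP. The group sits on C9, and the next bond to ask about is C7-C9. C7-C9 at the transition state of the trifluoromethoxy member, 2.12 Å, is shorter than that bond at the transition state of the trifluoroacetyl member, 2.38 Å. C2-C3 is the other breaking bond, the one on the methylene C3. C2-C3 at the transition state of the trifluoromethoxy member, 2.05 Å, is longer than that bond at the transition state of the trifluoroacetyl member, 1.81 Å.

Within each member, the question is how far each of the two has come. At the transition state of the trifluoroacetyl member, C7-C9 is further along than C2-C3. C7-C9 and C2-C3 are about equally far along at the transition state of the trifluoromethoxy member. Now the two breaking bonds as a pair. The mean share of their change in bond order that the two breaking bonds have made at the transition state of the trifluoroacetyl member, 49%, and that at the transition state of the trifluoromethoxy member, 49%, are about the same. On how evenly they change, the synchronicity at the transition state of the trifluoroacetyl member, 0.65, is smaller than that at the transition state of the trifluoromethoxy member, 0.95. The transition state is central in both members.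

At the end of the step stand benzene and the departing ethylene unit, and the reaction energy in electronic energy between the separate, relaxed molecules of the two sides at ωB97M-V/def2-TZVP//B3LYP-D3(BJ)/def2-SVP in the gas phase for the trifluoromethoxy member, 1.1 kcal/mol, is higher than that for the trifluoroacetyl member, -0.7 kcal/mol. A second pair of barriers: the barrier in electronic energy above the reactant at its lowest located minimum at B3LYP-D3(BJ)/def2-SVP in the gas phase for the trifluoroacetyl member, 18.2 kcal/mol, is lower than that for the trifluoromethoxy member, 32.8 kcal/mol.

Does the C2-C3 distance at the transition state go along with the barrier in this pair?

In this pair the lower barrier in electronic energy above the reactant at its lowest located minimum at ωB97M-V/def2-TZVP//B3LYP-D3(BJ)/def2-SVP in the gas phase goes with the shorter C2-C3 distance at the transition state.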